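In the reactant `C[C@H:7](C(N)=O)[O+:3]=[CH-:4]` the stereocentre C7 carries a methyl group, a primary amide group, a hydrogen and the oxygen O3. O3 is drawn with a positive formal charge and a double bond to the terminal carbon C4, which carries one hydrogen and a negative formal charge. In the product `C[C@H:7](C(N)=O)[CH:4]=[O:3]` the same C7 keeps its methyl group, amide group and hydrogen, and it is now bonded to C4, which is the carbon of an aldehyde group with O3 as the carbonyl oxygen. Two bonds therefore change between the drawings: C7-O3 breaks and C7-C4 forms. C4 and O3 stay bonded on both sides, so the three reacting atoms form a ring of three atoms at the saddle point, with C7 held between the two ends of the carbon-oxygen unit.

Several things are open. How long are the two bonds to C7 at the saddle point? How far has each changed there? What becomes of the bond between C4 and O3, drawn double on both sides? Where does the charge sit on the three atoms?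

On the geometry, the calculation gives a C7-O3 distance of 1.49 Å in the reactant as the data set optimised it and a C7-C4 distance of 1.53 Å in the product as the data set optimised it. Against these two reference lengths, the saddle point shows C7-O3 at 1.81 Å and C7-C4 at 1.98 Å at the transition state. For the electronic description, the charges are IAO charges and the bond orders are of Wiberg's kind, in the IAO basis, at B3LYP-D3(BJ)/def2-SVP on the data set's geometries. At the saddle point the calculation gives a bond order of 0.44 for C7-O3 at the transition state and a bond order of 0.39 for C7-C4. On how far each has come: C7-O3 has made 53% of its change in bond order, and C7-C4 has made 39% of its change in bond order. For the pair, on average the two forming and breaking bonds stand at 46% of their change in bond order, and the transition state is central. The bond that persists within the ring of three atoms has a bond order of 1.56 for C4-O3 at the transition state.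

The formal charges of the drawing raise the question of what the computed charges are. The calculation finds C4 with a charge of -0.16 e in the reactant as the data set optimised it, O3 with a charge of -0.24 e and C7 with a charge of 0.05 e. The saddle point has C4 with a charge of -0.05 e at the transition state, O3 with a charge of -0.36 e and C7 with a charge of 0.07 e.

How high is the barrier of this shift, and how do the two sides compare in energy? On the energies, what follows is electronic energy at B97-D3/def2-mSVP in the gas phase wherever nothing else is named, with each barrier counted from the reactant as the data set optimised it. The saddle point and the energies at B97-D3/def2-mSVP come from the data set of Grambow, Pattanaik and Green, which checked that the motion of the imaginary mode fits the bonds that change and reports no path followed down from the saddle point; ours, on the data set's geometries, are the bond orders, the charges and any energy named at B3LYP-D3(BJ)/def2-SVP. The data set lists this step in the opposite direction: the side told here as the reactant is the one that it lists as the product, and the barrier told here is counted from the data set's own energies of the saddle point and of that side. For the shift of C7 from O3 to C4 the calculation gives a barrier in electronic energy at B97-D3/def2-mSVP in the gas phase (above the reactant as the data set optimised it) that comes to 43.7 kcal/mol. A second functional, applied to the same geometries, gives a barrier in electronic energy at B3LYP-D3(BJ)/def2-SVP//B97-D3/def2-mSVP in the gas phase (above the reactant as the data set optimised it) that comes to 50.4 kcal/mol. Between the charge-separated reactant and the aldehyde the calculation gives a reaction energy of -65.1 kcal/mol in electronic energy at B97-D3/def2-mSVP in the gas phase (between the two sides as the data set optimised them). For the way back, from the aldehyde to the saddle point, the calculation gives a 108.8 kcal/mol reverse barrier in electronic energy at B97-D3/def2-mSVP in the gas phase (above the product as the data set optimised it).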